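The forecaster's first thought was that `[H]/N=C(/N)[C:3](=[CH2:2])[CH2:5][O:6][CH3:8]` would fall apart in one pass through a ring of reacting atoms. What the drawing itself shows is plain enough. The methoxy group hangs on C5, C5 sits on C3, and C3 carries both the amidine group and the double bond to C2. For the products `[H]/N=C(/N)[C:3](=[CH2:5])[CH3:2]` and `[CH2:8]=[O:6]` to come out, C2-H8 forms, C8-H8 breaks and C5-O6 breaks. The labelled reaction is `[H]/N=C(/N)[C:3](=[CH2:2])[CH2:5][O:6][CH3:8]>>[H]/N=C(/N)[C:3]([CH3:2])=[CH2:5].[O:6]=[CH2:8]`.

The forecaster reasoned that the electrons would move round the loop without any stop on the way. It reasoned that the fragmentation should cost energy overall, because two single bonds are traded for a carbon-oxygen double bond and a new bond to hydrogen. The forecaster argued that the gain from setting a small molecule free would not appear in an electronic energy. The barrier was therefore expected to lie above that of the reverse kind of reaction. The forecaster thought that the amidine group would change the matter very little, since it would be conjugated with a double bond on both sides of the arrow. It reasoned that a methyl group on oxygen should be a poor giver of hydrogen, and that this would keep the barrier up. From the cost in energy the forecaster concluded that the transition state should look like the products. The bond from C5 to oxygen was expected to be strongly stretched, while the hydrogen was expected to be about midway in its travel.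

Now to the optimised saddle point, where the reacting atoms form a ring of six. The vibration that carries the molecule over the top appears as a single imaginary frequency of 1268i cm-1. Within that motion, of the stretching of the three forming and breaking bonds in the imaginary mode, C2-H8 makes up 50%, and of the stretching of the three forming and breaking bonds in the imaginary mode, C8-H8 makes up 49%. The hydrogen is given up by the methyl carbon, and the structure has C8-H8 at 1.11 Å at the reactant end of the path and C8-H8 at 1.35 Å at the transition state. On that distance, the forecast of 1.35 Å for C8-H8 is exactly the calculated value and counts as a hit. At the receiving carbon the calculation finds C2-H8 at 1.40 Å.

The ether linkage comes next. Its stretch goes from C5-O6 at 1.42 Å at the reactant end of the path to C5-O6 at 1.91 Å at the transition state. The forecast of 1.98 Å for C5-O6 is 0.07 Å longer than the calculated value and counts as a hit.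

Lengths tell one part of how the bonding has shifted, and bond orders tell another. A word on terms: by bond order is meant the Wiberg bond order in the IAO basis, by charge the IAO charge, at B3LYP-D3(BJ)/def2-SVP. For the two bonds to the moving hydrogen, C2-H8 has made 46% of its change in bond order at the transition state, and C8-H8 has made 48% of its change in bond order. For the ether bond, C5-O6 has made 54% of its change in bond order. Over the whole set, on average the three forming and breaking bonds stand at 49% of their change in bond order. The evenness of the changes is expressed by a synchronicity of 0.95 at the transition state. As to where on the path the saddle point lies, the blind forecast that the transition state would be late does not hold: the transition state is central.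

What remains is the price of getting there. The convention for energies: barriers are counted from the minimum at the reactant end of the path; unless something else is named they are given in electronic energy, in the gas phase, at M06-2X/def2-TZVP//B3LYP-D3(BJ)/def2-SVP. Between the two ends, the computed change is a 7.8 kcal/mol reaction energy in electronic energy between the minima at the two ends of the path at M06-2X/def2-TZVP//B3LYP-D3(BJ)/def2-SVP in the gas phase. The climb to the six-membered saddle point is a barrier in electronic energy above the minimum at the reactant end of the path at M06-2X/def2-TZVP//B3LYP-D3(BJ)/def2-SVP in the gas phase that comes to 50.2 kcal/mol. For this height, the blind forecast of 50.0 kcal/mol for the barrier in electronic energy above the minimum at the reactant end of the path at M06-2X/def2-TZVP//B3LYP-D3(BJ)/def2-SVP in the gas phase lies 0.2 kcal/mol under the calculated value and counts as a hit.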